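`C/[N:3]=[CH:4]/[O:7][c:8]1ccc(-c2ccc([N+](=O)[O-])cc2)cn1`

We begin at the board with what is drawn. N3 carries a methyl group and a double bond to C4. C4 carries one hydrogen and O7, and O7 sits on C8, a carbon of a pyridine ring, right next to the ring nitrogen. A nitrophenyl group hangs elsewhere on that same ring. We write the step out in full: `C/[N:3]=[CH:4]/[O:7][c:8]1ccc(-c2ccc([N+](=O)[O-])cc2)cn1>>C[N:3]([CH:4]=[O:7])[c:8]1ccc(-c2ccc([N+](=O)[O-])cc2)cn1`. As drawn, from left to right, this step is a Chapman rearrangement. Across the arrow the new bond is C8-N3 and C8-O7 breaks, while O7-C4 rises to a double bond and C4-N3 drops to a single bond.

Before any numbers, we ask what the structures alone suggest. The forecaster pictured the lone pair on N3 attacking C8, with N3, C4, O7 and C8 all bonded at once. It reasoned that both changing bonds on one ring carbon would deny the attack a linear approach. That geometry was expected to cost energy. The forecaster argued that the ring nitrogen would take up negative charge developing at C8. The nitrophenyl group was expected to draw electron density out of the ring as well. The forecaster judged the overall change favourable because an amide with its conjugation should replace a weaker imino ester. It also reasoned that an aryl-nitrogen bond in place of an aryl-oxygen bond would bring a further gain.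

Now we fix our convention: what follows is electronic energy at ωB97M-V/def2-TZVP on geometries from B3LYP-D3(BJ)/def2-SVP in the gas phase, with each barrier counted from the reactant at its lowest located minimum, wherever nothing else is named. The climb comes out as a 38.3 kcal/mol barrier in electronic energy above the reactant at its lowest located minimum at ωB97M-V/def2-TZVP//B3LYP-D3(BJ)/def2-SVP in the gas phase. On the height of this saddle point, the blind forecast of 38.0 kcal/mol for the barrier in electronic energy above the reactant at its lowest located minimum at ωB97M-V/def2-TZVP//B3LYP-D3(BJ)/def2-SVP in the gas phase turned out 0.3 kcal/mol too low, which counts as a hit.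

We now walk through the kinds of energy on the board. The zero-point correction brings us to a 36.9 kcal/mol barrier in electronic energy with zero-point energy above the reactant at its lowest located minimum at ωB97M-V/def2-TZVP//B3LYP-D3(BJ)/def2-SVP in the gas phase. Enthalpy gives a 36.7 kcal/mol barrier in enthalpy above the reactant at its lowest located minimum at ωB97M-V/def2-TZVP//B3LYP-D3(BJ)/def2-SVP in the gas phase.

The free energy of activation is the difference in Gibbs free energy between the transition state and the reactant, the quantity that enters a rate expression. Our next entry is a 37.3 kcal/mol barrier in free energy (harmonic, 1 atm) above the reactant at its lowest located minimum at ωB97M-V/def2-TZVP//B3LYP-D3(BJ)/def2-SVP in the gas phase. Changing the standard state brings a 37.3 kcal/mol barrier in free energy (harmonic, 1 M) above the reactant at its lowest located minimum at ωB97M-V/def2-TZVP//B3LYP-D3(BJ)/def2-SVP in the gas phase. With the low modes treated after Grimme, we write a 37.1 kcal/mol barrier in free energy (low modes after Grimme, 1 atm) above the reactant at its lowest located minimum at ωB97M-V/def2-TZVP//B3LYP-D3(BJ)/def2-SVP in the gas phase. The last entry in this column is a 37.1 kcal/mol barrier in free energy (low modes after Grimme, 1 M) above the reactant at its lowest located minimum at ωB97M-V/def2-TZVP//B3LYP-D3(BJ)/def2-SVP in the gas phase.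

Where does the step lead? The path ends at a reaction energy of -21.2 kcal/mol in electronic energy between the minima at the two ends of the path at ωB97M-V/def2-TZVP//B3LYP-D3(BJ)/def2-SVP in the gas phase. We also write down a reaction energy of -25.3 kcal/mol in electronic energy between the minima at the two ends of the path at B3LYP-D3(BJ)/def2-SVP in the gas phase. The board closes with a reaction energy of -21.6 kcal/mol in electronic energy between the reactant and the product, each at its lowest located minimum at ωB97M-V/def2-TZVP//B3LYP-D3(BJ)/def2-SVP in the gas phase. The blind forecast of -18.0 kcal/mol for the reaction energy in electronic energy between the reactant and the product, each at its lowest located minimum at ωB97M-V/def2-TZVP//B3LYP-D3(BJ)/def2-SVP in the gas phase turned out 3.6 kcal/mol too high.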